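In the labelled structures of `N#C[c:6]1[cH:8][cH:2]o[cH:1]1.COC(=O)[C:5](CO)=[CH2:7]>>COC(=O)[C@:5]1(CO)[C@@H:1]2O[C@@H:2]([CH:8]=[C:6]2C#N)[CH2:7]1`, the cyano group sits on C6, directly next to C1, and C8 links C6 to C2. C1 and C2 each carry one hydrogen and flank the ring oxygen of the furan. On the alkene, C5 bears both the ester group and the hydroxymethyl group, whereas C7 is a bare methylene end. Two new bonds close, C2-C7 and C1-C5. C8-C6 rises to a double bond, while C2-C8, C6-C1 and C7-C5 drop to single bonds.

The step drawn here, read from left to right, is a Diels-Alder reaction.

From these structures one would expect a poor diene, because bond formation would cost the furan ring its aromatic stabilization. The forecaster reasoned that the cyano group on C6 would make the ring more electron-poor and mismatched with an electron-poor dienophile. The barrier should therefore stand above that of a plain furan and a plain acrylate. For the energy of the whole step, the forecaster argued that the bonds gained would be offset by the lost stabilization and by the cost of the oxygen bridge. It reasoned that the cyano group would stay conjugated with the remaining double bond, so little should be lost there. The quaternary center at C5 should limit the energy released.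

Here the level is ωB97M-V/def2-TZVP//B3LYP-D3(BJ)/def2-SVP in the gas phase, energies are told in electronic energy and a barrier is measured from the separated molecules, save where something else is named. The calculation finds a barrier of 21.0 kcal/mol at ωB97M-V/def2-TZVP//B3LYP-D3(BJ)/def2-SVP in the gas phase, in electronic energy, above the separated molecules for the exo transition state, whose reacting atoms form a ring of six atoms. The blind forecast of 22.0 kcal/mol for the barrier in electronic energy above the separated molecules at ωB97M-V/def2-TZVP//B3LYP-D3(BJ)/def2-SVP in the gas phase lies 1.0 kcal/mol over the calculated value and counts as a hit.

That value is one of several for this saddle point. The first correction yields a barrier of 22.0 kcal/mol at ωB97M-V/def2-TZVP//B3LYP-D3(BJ)/def2-SVP in the gas phase, in electronic energy with zero-point energy, above the separated molecules. The thermal step to the next kind of energy yields a barrier of 21.5 kcal/mol at ωB97M-V/def2-TZVP//B3LYP-D3(BJ)/def2-SVP in the gas phase, in enthalpy, above the separated molecules. The next quantity is the one that enters the rate constant of a step. For this quantity the calculation has a barrier of 35.4 kcal/mol at ωB97M-V/def2-TZVP//B3LYP-D3(BJ)/def2-SVP in the gas phase, in free energy (harmonic, 1 atm), above the separated molecules. The treatment of the low modes is a further choice, and it brings a barrier of 36.0 kcal/mol at ωB97M-V/def2-TZVP//B3LYP-D3(BJ)/def2-SVP in the gas phase, in free energy (low modes after Grimme, 1 atm), above the separated molecules. Changing the standard state gives a barrier of 33.5 kcal/mol at ωB97M-V/def2-TZVP//B3LYP-D3(BJ)/def2-SVP in the gas phase, in free energy (harmonic, 1 M), above the separated molecules. With both choices made, the same saddle point stands at a barrier of 34.1 kcal/mol at ωB97M-V/def2-TZVP//B3LYP-D3(BJ)/def2-SVP in the gas phase, in free energy (low modes after Grimme, 1 M), above the separated molecules.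

The count may also start at the minimum on the reactant end of the path. From that zero the calculation reports a barrier of 26.6 kcal/mol at ωB97M-V/def2-TZVP//B3LYP-D3(BJ)/def2-SVP in the gas phase, in electronic energy, above the complex of the two partners. The same zero serves the free energy too, with a barrier of 28.6 kcal/mol at ωB97M-V/def2-TZVP//B3LYP-D3(BJ)/def2-SVP in the gas phase, in free energy (low modes after Grimme, 1 atm), above the complex of the two partners.

The path then ends in the bicyclic product. The step has a reaction energy of -6.3 kcal/mol at ωB97M-V/def2-TZVP//B3LYP-D3(BJ)/def2-SVP in the gas phase, in electronic energy, between the minima at the two ends of the path. The same step shows a reaction energy of 0.0 kcal/mol at B3LYP-D3(BJ)/def2-SVP in the gas phase, in electronic energy, between the minima at the two ends of the path. The two sides show a reaction energy of -13.5 kcal/mol at ωB97M-V/def2-TZVP//B3LYP-D3(BJ)/def2-SVP in the gas phase, in electronic energy, between the separate, relaxed molecules of the two sides. The blind forecast of -14.0 kcal/mol for the reaction energy in electronic energy between the separate, relaxed molecules of the two sides at ωB97M-V/def2-TZVP//B3LYP-D3(BJ)/def2-SVP in the gas phase lies 0.5 kcal/mol under the calculated value and counts as a hit.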